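Which bonds have to be made and broken in `FC(F)(F)[C:1]#[N+:8][S-:4].CC[C:7](C1CC1)=[O:5]>>CC[C@:7]1(C2CC2)[S:4][N:8]=[C:1](C(F)(F)F)[O:5]1`?

The step drawn here, read from left to right, is a 1,3-dipolar cycloaddition of a nitrile sulfide to a carbonyl group.

Two bonds form: C1-O5 and S4-C7. Two further bonds change their order. C1-N8 drops from a triple to a double bond, and O5-C7 drops to a single bond. Nothing leaves either molecule, and the two reactants end as one product.

What does the first molecule bring? In `FC(F)(F)[C:1]#[N+:8][S-:4]` the reacting chain runs from C1 through N8 to S4. C1 carries the trifluoromethyl group and is triply bonded to N8. N8 bears the formal positive charge. S4, at the end of the chain, bears the formal negative charge and has N8 as its one neighbour.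

What does the second molecule bring? `CC[C:7](=[O:5])C1CC1` is a ketone. C7 is its carbonyl carbon, doubly bonded to O5, and it carries an ethyl group and a cyclopropyl group, whose three-membered ring stands on C7 through one corner. O5 has C7 as its one neighbour.

Which end meets which? The carbon end of the chain, C1, takes the oxygen O5, and the sulfur end, S4, takes the carbon C7.

What is new in the product `CC[C@@:7]1(C2CC2)[O:5][C:1](C(F)(F)F)=[N:8][S:4]1`? A five-membered ring now runs through C7, S4, N8, C1 and O5, with C1-N8 as its double bond, and the formal charges are gone. C7 now bears S4, O5, the ethyl group and the cyclopropyl group, and the product is drawn as one configuration at this centre.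

Counted from the separated molecules: electronic energies, gas phase, geometries from B3LYP-D3(BJ)/def2-SVP throughout. From M06-2X/def2-TZVP to ωB97M-V/def2-TZVP this step's barrier goes from 8.6 kcal/mol to 6.6 kcal/mol: by -2.0 kcal/mol. That move has a median of -1.9 kcal/mol in its class (35 steps computed alike) and runs from -2.6 kcal/mol to -1.4 kcal/mol in eight of ten: this step lies inside that span. The barrier at M06-2X/def2-TZVP with the class's median added came within 0.7 kcal/mol of the barrier at ωB97M-V/def2-TZVP in eight of ten or more of these steps: allow for as much on a next step of the class. For this step the sum is 6.7 kcal/mol and the barrier at ωB97M-V/def2-TZVP 6.6 kcal/mol: 0.1 kcal/mol apart, within the allowance; taken as it is, the barrier at M06-2X/def2-TZVP misses that at ωB97M-V/def2-TZVP by 2.0 kcal/mol; this step is one of the 35 steps counted.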